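In `C=CC[N+:4](=[CH2:7])[O-:5].C[C:3]#[C:9]Br>>C=CC[N:4]1[CH2:7][C:3](C)=[C:9](Br)[O:5]1` two bonds have to be made, C7-C3 and O5-C9. No atom leaves and no bond has to break outright: C7-N4 drops to a single bond, C3-C9 drops to a double bond, and N4-O5 is drawn single on both sides. On the left stands a nitrone: N4 bears a formal positive charge, a double bond to the methylene carbon C7, a single bond to O5 and an allyl group, and O5 bears a formal negative charge. The second reactant is a bromoalkyne: C3 bears a methyl group, C9 bears bromine, and a triple bond joins the two carbons. The unit C7, N4, O5 has three atoms in a row, and its ends are C7 and O5. The triple bond offers two atoms, C3 and C9. Each end of the three-atom unit has to meet one carbon of the triple bond, so three atoms and two close a ring of five. In the drawn product that ring runs N4, C7, C3, C9, O5 and back to N4. The drawing fixes the pairing: C7 is joined to the methyl-bearing carbon, and O5 to the bromine-bearing carbon. The product bears no formal charges, and N4 has three single bonds, to C7, O5 and the allyl group. C7 is a methylene group between N4 and C3, and O5 and bromine share C9. The carbon-carbon double bond of the allyl group is drawn unchanged on both sides and takes no part in the ring. Both new bonds belong to the same step, and at its saddle point the reacting atoms form a ring of five atoms. How high is that saddle point?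

Energies are electronic, at B3LYP-D3(BJ)/def2-SVP; the barrier is counted from the complex of the two partners; each number in a solvent rests on single points at the gas-phase geometries and is set against the gas phase; 0.5 kcal/mol or less counts as about the same. The calculation finds for this ring closure a barrier of 14.4 kcal/mol in the gas phase. The bromine on C9 and the methyl group on C3 stay in place as drawn. With the conductor-like model, acetonitrile raises the barrier by 1.6 kcal/mol; toluene raises it by 0.8 kcal/mol. With SMD, acetonitrile raises the barrier by 0.9 kcal/mol; toluene raises it by 0.5 kcal/mol: the second counts as about the same as in the gas phase. C7 and O5 are the two atoms of the three-atom unit that take up new bonds, and N4 takes up none. For acetonitrile SMD leaves the barrier 0.7 kcal/mol below the conductor-like model's, the larger of the two gaps between the models. By charge is meant the IAO charge. The labelled atoms are the methyl-bearing carbon C3, the nitrogen N4, the oxygen O5, the methylene carbon C7 and the bromine-bearing carbon C9; at them C7-C3 and O5-C9 form, C7-N4 drops to a single bond, C3-C9 drops to a double bond, and N4-O5 is drawn single on both sides. Signs aside, the labelled atoms bear 0.25 e less charge at the transition state than at the reactant end of the path. Of every 100 steps computed alike whose labelled atoms bear over 0.10 e less charge, signs aside, at the transition state, acetonitrile in the conductor-like model lowers the barrier in 31, leaves it about the same in 36 and raises it in 33: this step is one of the 33 with the higher barrier; in SMD acetonitrile raises this step's barrier.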